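The bonds of this step change in a ring of five reacting atoms at the transition state, and the reaction that passes through it is `CC(C)/[CH:7]=[S+:6]/[O-:9].C[C:3]#[C:8]c1ccco1>>CC(C)[C@H:7]1[S:6][O:9][C:3](C)=[C:8]1c1ccco1`.

What does each reactant bring to that ring? The first, `CC(C)/[CH:7]=[S+:6]/[O-:9]`, brings a row of three atoms, C7, S6 and O9. C7 carries a hydrogen and an isopropyl group and is double-bonded to S6. S6 bears a formal positive charge, and O9, at the end of the row, bears a formal negative one. The second reactant, `C[C:3]#[C:8]c1ccco1`, brings the two carbons of a triple bond. C3 carries a methyl group, and C8 carries a furan ring, joined through the ring carbon next to the furan oxygen.

Which ends meet? The row of three has C7 and O9 as its ends, and the triple bond offers C8 and C3. In the product as drawn, C7-C8 forms and O9-C3 forms. These two new bonds close a ring that runs from C7 through S6, O9 and C3 to C8. The carbon with the furan ring therefore stands next to C7, and the carbon with the methyl group stands next to O9.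

What becomes of the bonds already present? C7-S6 drops to a single bond, and C8-C3 drops to a double bond. S6-O9 is drawn as a single bond on both sides of the arrow. The product bears no formal charge on S6 or O9. The isopropyl group, the methyl group and the furan ring keep their places on C7, C3 and C8, and the furan ring is drawn the same on both sides.

How high does the saddle point joining these structures stand?

No structure was relaxed in a solvent: each number there rests on single points at the gas-phase geometries and is set against the gas phase; energies are electronic, at B3LYP-D3(BJ)/def2-SVP, the barrier counted from the complex of the two partners; 0.5 kcal/mol or less counts as about the same. The calculation gives a barrier of 20.3 kcal/mol in the gas phase. In the conductor-like model acetonitrile raises the barrier by 1.8 kcal/mol and toluene raises it by 0.9 kcal/mol. In SMD acetonitrile raises the barrier by 1.5 kcal/mol and toluene raises it by 0.8 kcal/mol. Which of the two continuum models is used, the conductor-like one or SMD, moves the barrier by no more than 0.5 kcal/mol for either solvent.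

By charge is meant the IAO charge. The labelled atoms are the ring atoms as drawn, C7, S6, O9, C3 and C8: C7-C8 and O9-C3 form, C7-S6 drops to a single bond, C8-C3 drops to a double bond, and S6-O9 stands single as drawn on both sides. Signs aside, the labelled atoms bear 0.32 e less charge at the transition state than at the reactant end of the path. Take 100 steps computed alike whose labelled atoms bear over 0.10 e less charge, signs aside, at the transition state: acetonitrile in the conductor-like model lowers the barrier in 31 of them, leaves it about the same in 35 and raises it in 34; this step is among the 34 with the higher barrier; in SMD acetonitrile raises this step's barrier.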